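What sits on and next to the reacting atoms of `COC(=O)CN1[CH2:9][CH:8]=[CH:1][CH2:4]1>>COC(=O)Cn1[cH:9][cH:8][cH:1][cH:4]1.[H][H]`? The reacting carbons, C9 and C4, are ring methylene carbons, each bonded to the ring nitrogen and each carrying two hydrogens. That nitrogen holds a third substituent, a methylene group bearing a methyl ester. C9 is bonded to C8 and C4 to C1; C8 and C1 are the two alkene carbons of the ring, each with one hydrogen.

The step drawn here, read from left to right, is a loss of dihydrogen from a five-membered ring (a 1,4-elimination across the ring).

What are the molecules on each side? On the left stands one molecule, `COC(=O)CN1CC=CC1`, a five-membered ring of one nitrogen and four carbons with one carbon-carbon double bond. On the right stand two: `COC(=O)Cn1cccc1`, a pyrrole with the ester-bearing methylene on its nitrogen, and `[H][H]`, dihydrogen.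

Which bonds to hydrogen are gone, and which is new? C9-H9 breaks, and C4-H4 breaks. H9-H4 forms, joining H9 from C9 with H4 from C4. C9 and C4 each carry one hydrogen on the product side.

What happens to the carbon-carbon bonds of the ring? C8-C1 drops to a single bond. C9-C8 rises to a double bond, and C1-C4 rises to a double bond.

The comparison is of electronic energies in the gas phase; each reaction energy is taken between the separate, relaxed molecules of the two sides; only the level of the energy changes: the geometries are those of B3LYP-D3(BJ)/def2-SVP.

This step's reaction energy is 2.8 kcal/mol at B3LYP/def2-SVP and 5.2 kcal/mol at B3LYP-D3(BJ)/def2-SVP; that is a shift of +2.4 kcal/mol.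

Over 210 counted steps of this class, the shift has its median at +1.7 kcal/mol; +1.4 kcal/mol to +2.1 kcal/mol holds eight of ten; this step, one of those counted, lies over that span.

With a further step of this class in hand, add 1.7 kcal/mol to the value at B3LYP/def2-SVP, and the result estimates its reaction energy at B3LYP-D3(BJ)/def2-SVP, allowing 0.4 kcal/mol (how far the span above reaches from its median); the margin is on the shift between the two levels alone, not on how accurate either level is.

Applied to this step, the rule turns 2.8 kcal/mol into 4.5 kcal/mol (plus 1.7 kcal/mol), where B3LYP-D3(BJ)/def2-SVP gives 5.2 kcal/mol; the difference, 0.7 kcal/mol, is outside the margin.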